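Which bonds change when `Fc1ccc([C:9]#[N+:2][S-:3])cc1.CS[CH:5]=[CH2:8]>>CS[C@H:5]1[C:9](c2ccc(F)cc2)=[N:2][S:3][CH2:8]1` runs, and how large is the barrier of this step?

The step drawn here, read from left to right, is a 1,3-dipolar cycloaddition of a nitrile sulfide to an alkene.

Two bonds have to be made: C9-C5 and S3-C8. No pair of atoms is parted in this step; what has to give way is bond order in two multiple bonds. C9-N2 drops to a double bond, and C5-C8 drops to a single bond.

Take the two molecules in turn. In `Fc1ccc([C:9]#[N+:2][S-:3])cc1`, the three reacting atoms of the dipole are C9, N2 and S3. C9 is joined to N2 by a triple bond and also carries a benzene ring, and that ring bears a fluorine atom para to C9. N2 is bonded to C9 and S3 and carries the formal positive charge. S3 is bonded to N2 alone and carries the formal negative charge.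

The partner `CS[CH:5]=[CH2:8]` is the alkene, methyl vinyl sulfide, with its double bond between C5 and C8. C5 bears one hydrogen and a methylthio group, attached through that group's sulfur atom, which has no label. C8 is the terminal methylene carbon with its two hydrogens.

The pairing as drawn is C9 with C5, the carbon that bears the methylthio group, and S3 with C8, the methylene carbon.

What is new in `CS[C@@H:5]1[CH2:8][S:3][N:2]=[C:9]1c1ccc(F)cc1` is a neutral five-membered ring of C5, C9, N2, S3 and C8, with no formal charge left on N2 or S3. C5 is now a stereocentre, drawn as one enantiomer, and C8 is a ring methylene bonded to S3.

Counted from the separated molecules; in this class two molecules meet at the saddle point; all at B3LYP-D3(BJ)/def2-SVP in the gas phase, the geometries and harmonic frequencies too. Added here is the change in zero-point energy, the energy that a molecule's vibrations keep even at absolute zero. 5.7 kcal/mol in electronic energy, 6.6 kcal/mol with zero-point energy: a correction of +0.9 kcal/mol. 491 reactions counted for the class: a median correction of +1.0 kcal/mol, four in five between +0.7 kcal/mol and +1.3 kcal/mol. For a further reaction of the class: its electronic barrier plus 1.0 kcal/mol, margin 0.3 kcal/mol: enough in at least four of five counted reactions. For this reaction the sum is 6.7 kcal/mol, the computed barrier 6.6 kcal/mol: a gap of 0.1 kcal/mol, inside the margin.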